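`CC(C)C[C:5](=[CH2:6])[CH2:3][S@@+:9](C)[CH2-:1]>>CC(C)C[C:5]([CH2:6][CH2:1][S:9]C)=[CH2:3]`

`COc1cccc([C:5](=[CH2:6])[CH2:3][S@+:9](C)[CH2-:1])c1>>COc1cccc([C:5]([CH2:6][CH2:1][S:9]C)=[CH2:3])c1`

The two reactions drawn here belong to one class: read from left to right, each is a [2,3]-sigmatropic rearrangement of an allylic sulfonium or ammonium ylide.

What stays the same in the isobutyl member and the 3-methoxyphenyl member is the whole reacting core. Each starting molecule is a sulfonium ylide: S9 carries the positive charge and three carbons, namely a methyl group, the carbanion carbon C1 and the allylic methylene C3. C3 is joined to C5, and C5 is double-bonded to the terminal methylene C6. In each reaction C6-C1 forms and C3-S9 breaks. C5-C3 rises to a double bond and C6-C5 drops to a single bond.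

The one group that is changed sits on C5, the middle carbon of the allyl unit. C5 stands next to C6 and C3, the carbons of the bond that forms and the bond that breaks, and belongs to neither of those two bonds itself. In the isobutyl member the group on C5 is a methylene joined to a carbon with two methyl groups. In the 3-methoxyphenyl member C5 carries a benzene ring directly, with a methoxy group meta to that link. Both products are neutral sulfides: S9 holds its methyl group and C1, and the chain runs on through C6 to C5, which ends in the terminal methylene C3 and still carries its group.

For either member a barrier is the height above the reactant at its lowest located minimum; the level and the medium stay the same throughout: B3LYP-D3(BJ)/def2-SVP, in the gas phase; both kinds of energy rest on the geometries computed at B3LYP-D3(BJ)/def2-SVP, and the harmonic frequencies are computed there too; which barrier is the lower is said only for gaps over 1.0 kcal/mol; the free energies are for 298.15 K, each molecule taken as an ideal gas at 1 atm. For the isobutyl member the barrier in electronic energy is 2.0 kcal/mol, for the 3-methoxyphenyl member it is 2.9 kcal/mol: 0.9 kcal/mol apart, and so too close to call. In free energy the barrier is 1.3 kcal/mol for the isobutyl member and 2.7 kcal/mol for the 3-methoxyphenyl member: the isobutyl member has the lower barrier, by 1.4 kcal/mol. With the change of the kind of energy the isobutyl member's barrier moves by -0.7 kcal/mol and the 3-methoxyphenyl member's by -0.2 kcal/mol; the gap, the 3-methoxyphenyl member's barrier less the isobutyl member's, goes from +0.9 kcal/mol to +1.4 kcal/mol: a move of 0.5 kcal/mol. With 30 pairs of 38 reactions of this class counted, a single barrier moves by a median of 0.7 kcal/mol, the gap of a pair by a median of 0.3 kcal/mol, signs left aside; eight of ten gaps stay within 0.6 kcal/mol; of the 15 pairs with a called gap in electronic energy the order is the same in free energy for 13, the other way round for none and too close to call for 2; the class's count takes in this pair too. If a further pair of this class is in question, the gap in free energy is estimated as the gap in electronic energy, plus or minus 0.6 kcal/mol in eight cases of ten; the barriers themselves move at least twice as far: 0.7 kcal/mol in the median against 0.3 kcal/mol; what is counted is what the change of the kind of energy does to a pair's gap, not the error of the harmonic treatment. Here the gap moves by 0.5 kcal/mol, which is within the allowance of 0.6 kcal/mol; in electronic energy the two are too close to call; in free energy the isobutyl member has the lower barrier.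

How often such an estimate holds was counted on some computed cases of the class; for further cases it may hold less often.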